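`C/[N+:3]([CH2-:5])=[CH:7]/C#N.C[Si](C)(C)[C:4]#[CH:9]`

C7-C9 and C5-C4 are the two bonds that form in `C/[N+:3]([CH2-:5])=[CH:7]/C#N.C[Si](C)(C)[C:4]#[CH:9]>>C[Si](C)(C)[C:4]1=[CH:9][C@@H:7](C#N)[N:3](C)[CH2:5]1`. As drawn, from left to right, this step is a 1,3-dipolar cycloaddition of an azomethine ylide to an alkyne.

What does the ylide bring to the step? The ylide `[CH2-:5]/[N+:3](C)=[CH:7]\C#N` is a chain of three heavy atoms, C5, N3 and C7, with N3 in the middle. C5 is a methylene end and carries the formal negative charge. N3 carries the formal positive charge and a methyl group, and it is double-bonded to C7. C7 bears one hydrogen and a cyano group.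

What does the alkyne bring? In `[CH:9]#[C:4][Si](C)(C)C`, a triple bond joins C4 and C9. C4 bears a trimethylsilyl group, and C9 bears one hydrogen.

Which end meets which? As drawn, the methylene end C5 bonds to C4, the carbon with the trimethylsilyl group. C7, the carbon with the cyano group, bonds to C9, the carbon with the hydrogen.

What becomes of the bonds already present? The drawing shows none of them broken outright. C9-C4 drops to a double bond. The double bond between the nitrogen and the carbon with the cyano group is drawn as a single bond on the product side, and both formal charges are gone.

What is new in the product `C[N:3]1[CH2:5][C:4]([Si](C)(C)C)=[CH:9][C@H:7]1C#N`? A five-membered ring now holds the nitrogen and four carbons, with a double bond inside it. C7 is a stereocentre as drawn, and C4 is a ring carbon of the double bond that bears the trimethylsilyl group.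

Both barriers are electronic energies in the gas phase, counted from the complex of the two partners, on geometries from B3LYP-D3(BJ)/def2-SVP. The barriers here count from the complex to which the two molecules first bind: at B3LYP-D3(BJ)/def2-SVP it lies 6.9 kcal/mol below them, and from them the barrier would read -1.1 kcal/mol, a negative number. The depth of the complex is no sharp number here: in a double-zeta basis close partners borrow each other's basis functions, and that lowers both the complex and the transition state by a few kcal/mol against the separated molecules.

From B3LYP-D3(BJ)/def2-SVP to B3LYP-D3(BJ)/def2-TZVP this step's barrier goes from 5.8 kcal/mol to 7.0 kcal/mol: by +1.2 kcal/mol. Over 137 steps of the class, computed alike, that change has a median of +0.9 kcal/mol; its middle eight tenths run from +0.2 kcal/mol to +1.4 kcal/mol: this step lies inside that span. For a next step of this class computed alike: add the class's median to the barrier at B3LYP-D3(BJ)/def2-SVP and allow for 0.7 kcal/mol: in eight of ten or more of these steps the sum lay that near the barrier at B3LYP-D3(BJ)/def2-TZVP. For this step the sum is 6.7 kcal/mol and the barrier at B3LYP-D3(BJ)/def2-TZVP 7.0 kcal/mol: 0.3 kcal/mol apart, within the allowance; without the median added the miss is 1.2 kcal/mol; this step is one of the 137 steps counted.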